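Let us put the step on the board: `O=C[C:2]#[N+:1][S-:7].COC(=O)[C:8]#[C:9]c1ccccc1>>COC(=O)[c:8]1[s:7][n:1][c:2](C=O)[c:9]1-c1ccccc1`. Two new bonds have to be made, C2-C9 and S7-C8, and nothing has to be broken outright: C2-N1 and C9-C8, both drawn triple on the left, lose bond order and become bonds of the new ring. Let us read the partners. The first is a short chain, with a formyl group on C2, then N1 with a positive formal charge, and S7 at the end with a negative one. The second has the ester group on C8 and the phenyl ring on C9. The product has a five-membered ring, and walking round it we meet S7, N1, C2, C9 and C8, with each of those three groups still on its own carbon.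

As drawn, from left to right, this step is a 1,3-dipolar cycloaddition of a nitrile sulfide to an alkyne.

So we have two questions on the board. What does it cost to reach the saddle point, and how far does that number differ from one level of theory to the next? The saddle point and the minima on both sides were optimised at B3LYP-D3(BJ)/def2-SVP, and every other level we take up is a single point on those geometries. Barriers are counted from the separated molecules; unless something else is named they are given in electronic energy, in the gas phase, at B3LYP-D3(BJ)/def2-SVP.

The first computed number on our board is a 5.9 kcal/mol barrier in electronic energy above the separated molecules at B3LYP-D3(BJ)/def2-SVP in the gas phase. Beside it we write a -83.4 kcal/mol reaction energy in electronic energy between the separate, relaxed molecules of the two sides at B3LYP-D3(BJ)/def2-SVP in the gas phase.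

What happens if we change the basis set alone? For the barrier, the calculation gives a 6.2 kcal/mol barrier in electronic energy above the separated molecules at B3LYP-D3(BJ)/6-31G(d)//B3LYP-D3(BJ)/def2-SVP in the gas phase. The matching entry for the reaction is a -84.2 kcal/mol reaction energy in electronic energy between the separate, relaxed molecules of the two sides at B3LYP-D3(BJ)/6-31G(d)//B3LYP-D3(BJ)/def2-SVP in the gas phase. Going from B3LYP-D3(BJ)/def2-SVP to B3LYP-D3(BJ)/6-31G(d)//B3LYP-D3(BJ)/def2-SVP, in electronic energy in the gas phase, moves the barrier, counted from the separated molecules, by 0.3 kcal/mol, which counts as about the same.

Now a second functional comes in, and we start it on the basis set of the original optimisation. What stands in the barrier column now? We note a 10.2 kcal/mol barrier in electronic energy above the separated molecules at ωB97X-D/def2-SVP//B3LYP-D3(BJ)/def2-SVP in the gas phase. Next to that entry goes a -90.7 kcal/mol reaction energy in electronic energy between the separate, relaxed molecules of the two sides at ωB97X-D/def2-SVP//B3LYP-D3(BJ)/def2-SVP in the gas phase. Going from B3LYP-D3(BJ)/def2-SVP to ωB97X-D/def2-SVP//B3LYP-D3(BJ)/def2-SVP, in electronic energy in the gas phase, raises the barrier, counted from the separated molecules, by 4.3 kcal/mol.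

We keep that functional and move to the triple-zeta basis set with diffuse functions. Here the computed entry is a 12.5 kcal/mol barrier in electronic energy above the separated molecules at ωB97X-D/6-311+G(d,p)//B3LYP-D3(BJ)/def2-SVP in the gas phase. For the reaction we write a -86.1 kcal/mol reaction energy in electronic energy between the separate, relaxed molecules of the two sides at ωB97X-D/6-311+G(d,p)//B3LYP-D3(BJ)/def2-SVP in the gas phase. Going from B3LYP-D3(BJ)/def2-SVP to ωB97X-D/6-311+G(d,p)//B3LYP-D3(BJ)/def2-SVP, in electronic energy in the gas phase, raises the barrier, counted from the separated molecules, by 6.5 kcal/mol.

One functional remains, and it uses that same basis set. Its line on the board starts with a 10.1 kcal/mol barrier in electronic energy above the separated molecules at M06-2X/6-311+G(d,p)//B3LYP-D3(BJ)/def2-SVP in the gas phase. The reaction column receives a -84.3 kcal/mol reaction energy in electronic energy between the separate, relaxed molecules of the two sides at M06-2X/6-311+G(d,p)//B3LYP-D3(BJ)/def2-SVP in the gas phase. Going from B3LYP-D3(BJ)/def2-SVP to M06-2X/6-311+G(d,p)//B3LYP-D3(BJ)/def2-SVP, in electronic energy in the gas phase, raises the barrier, counted from the separated molecules, by 4.2 kcal/mol.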